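I begin with the drawing: `COc1cccc([C:9]2=[C:2](C)[CH2:1][N:3]=[N:7][CH2:4]2)c1>>COc1cccc([C:9]([C:2](C)=[CH2:1])=[CH2:4])c1.[N:3]#[N:7]`.

The forecaster reasoned that dinitrogen would be the prize here, a very stable fragment to set free. I stay with the drawing for a moment. The ring has six members. It holds one carbon-carbon double bond and one nitrogen-nitrogen double bond. C9 and C2 share the carbon-carbon double bond. C2 bears the methyl group, and C9 bears the methoxyphenyl ring. C1 and C4 are methylene carbons. C1 is bonded to N3, C4 is bonded to N7, and N3 and N7 are doubly bonded to each other. C1-N3 breaks. C4-N7 breaks. C1-C2 rises to a double bond. C9-C4 rises to a double bond. C2-C9 drops to a single bond. N3-N7 rises to a triple bond, and the two nitrogens leave as one molecule.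

As drawn, from left to right, this step is a retro-Diels-Alder loss of dinitrogen from a 3,6-dihydropyridazine to a diene.

Now the forecast, step by step. The forecaster expected the step to run strongly downhill, with a conjugated diene forming as well. The forecaster reasoned that a concerted six-electron path should ease the climb. It reasoned that the entropy gain from losing a gas should appear only partly at the saddle point. The forecaster concluded that so strong a driving force should place the transition state early. The forecaster expected the methyl on C2 and the aryl ring on C9 to disturb the symmetry only mildly. It guessed that C1-N3 would be the longer of the two breaking bonds.

I leave the forecast there and go to the calculation. One convention comes before any energy. Unless something else is named, an energy here is a free energy (harmonic, 1 M) at ωB97M-V/def2-TZVP on geometries from B3LYP-D3(BJ)/def2-SVP in the gas phase, and a barrier is counted from the minimum at the reactant end of the path.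

I compare the two ends of the path. The calculation gives a -44.0 kcal/mol reaction energy in free energy (harmonic, 1 M) between the minima at the two ends of the path at ωB97M-V/def2-TZVP//B3LYP-D3(BJ)/def2-SVP in the gas phase.

Next I ask how high the pass is, and I take several functionals in turn. On the geometries optimised at B3LYP-D3(BJ)/def2-SVP, the saddle point's and those of the minima on both sides, the barrier in free energy (harmonic, 1 M) above the minimum at the reactant end of the path in the gas phase comes to 9.9 kcal/mol at B3LYP-D3(BJ)/def2-SVP, 8.2 kcal/mol at B3LYP-D3(BJ)/def2-TZVP, 11.8 kcal/mol at M06-2X/6-311+G(d,p), 12.4 kcal/mol at M06-2X/6-31G(d) and 12.9 kcal/mol at ωB97M-V/def2-TZVP.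

The blind forecast of 24.0 kcal/mol for the barrier in free energy (harmonic, 1 M) above the minimum at the reactant end of the path at ωB97M-V/def2-TZVP//B3LYP-D3(BJ)/def2-SVP in the gas phase was 11.1 kcal/mol too high.

I commit to that height and turn to the geometry, one bond at a time. Take C1-N3. The optimised structures have C1-N3 at 1.50 Å at the reactant end of the path and C1-N3 at 1.90 Å at the transition state.

The forecast of 2.08 Å for C1-N3 was 0.18 Å too long.

Now C4-N7. The same structures have C4-N7 at 1.50 Å at the reactant end of the path and C4-N7 at 1.80 Å at the transition state.

The forecast of 2.04 Å for C4-N7 was 0.24 Å too long.

I check the motion over the pass. The optimised saddle point has a single imaginary frequency of 543i cm-1. I split that motion between the two bonds. Of the stretching of the two breaking bonds in the imaginary mode, C1-N3 makes up 52%. Of the stretching of the two breaking bonds in the imaginary mode, C4-N7 makes up 48%.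

Distances are settled, so I move to the electrons. By bond order is meant the Wiberg bond order in the IAO basis, by charge the IAO charge, at B3LYP-D3(BJ)/def2-SVP.

The two breaking bonds carry a C1-N3 bond order of 0.55 at the transition state and a C4-N7 bond order of 0.60. The carbon chain carries a C1-C2 bond order of 1.31, a C9-C4 bond order of 1.25 and a C2-C9 bond order of 1.47. The departing nitrogens carry an N7-N3 bond order of 2.36.

I look at the atoms too, each beside its own starting value. The methylene carbon appears as C1 with a charge of -0.19 e at the reactant end of the path and C1 with a charge of -0.23 e at the transition state. Its nitrogen neighbour appears as N3 with a charge of -0.10 e at the reactant end of the path and N3 with a charge of -0.07 e at the transition state.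

I now put the bond orders on a scale from start to finish. C1-N3 has made 43% of its change in bond order. C4-N7 has made 37% of its change in bond order. On average the two breaking bonds stand at 40% of their change in bond order.

One thing remains, the course of the whole step. Along the path the bonds change in one stage.

As for where the pass stands on that course, the blind forecast that the transition state would be early does not hold: the transition state is central.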